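How high does the transition state of this step stand, and what do the reacting bonds look like there? The reaction as drawn is `O(C)C(C([C@H](C[OH:2])C)=C)=O.[C:4]([n+:7]1ccn(C)c1)(=O)C.O=[C:6](C(C)C)[O-:3]>>[C:4](C)([O:2]C[C@@H](C(=C)C(=O)OC)C)=O.[C:6](=O)([OH:3])C(C)C.c1cn(c[n:7]1)C`. The drawing shows an acyl transfer from an acyl imidazolium ion to an alcohol, with a carboxylate taking the proton.

In the substrate, O2 carries H2 and is attached to a methylene group; next to that group stands a stereocentre with a methyl group and the alkene carbon that bears the ester group. In the acetyl methylimidazolium, C4 carries a methyl group and a carbonyl oxygen and is bonded to N7, which has the formal positive charge. In the isobutyrate, O3 has the formal negative charge and is bonded to C6. C6 also carries a carbonyl oxygen and an isopropyl group. Across the arrow, O2-C4 forms and H2-O3 forms, while C4-N7 breaks and O2-H2 breaks.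

At the transition state, how do O2 and N7 share C4? And where does H2 stand between O2 and O3? The optimised structure has 1.88 Å for O2-C4 and 1.22 Å for H2-O3 and 1.53 Å for C4-N7 and 1.19 Å for O2-H2 in the transition structure. The breaking bonds can be set against a C4-N7 distance of 1.45 Å at the path's start and an O2-H2 distance of 0.99 Å in the path's first minimum. The forming bonds can be set against an O2-C4 distance of 1.36 Å at the end of the path and an H2-O3 distance of 0.98 Å at the end of the path.

How much bonding do these distances carry? Here, bond orders are Wiberg values, from GFN2-xTB. The forming bonds show O2-C4 with a bond order of 0.36 at the transition state and H2-O3 with a bond order of 0.42. The breaking bonds show C4-N7 with a bond order of 0.80 and O2-H2 with a bond order of 0.40. The carboxylate part shows C6-O3 with a bond order of 1.35.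

How high, then, is the barrier? For the energies, barriers are counted from the path's first minimum, as gas-phase electronic energy; at the reactant end the molecules lie together as a single complex. Both geometries and energies were obtained with the neural network potential OrbMol v2. The potential mimics ωB97M-V with def2-TZVPD. A small network taught on like steps at the potential's target DFT level corrected the electronic energies. The calculation returns an 8.7 kcal/mol barrier. For the balance of the step, the computed figure is a -17.3 kcal/mol reaction energy, from one end of the path to the other, with the products together as one complex. A single arrangement and conformer of the partners was followed, and a lower one is not ruled out. Zero-point energy is not part of the electronic energies, and a hydrogen moves in this step. At the end of this path the imidazole has left the carbon; a shallow tetrahedral adduct on the way is not ruled out at the reference level.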